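In `Cl[C:10]([CH:5]=[C:3]=[O:6])=[O:4]`, the ketene carbon C3 carries O6 and is joined by a double bond to C5, and C5 holds one hydrogen and an acid chloride group, whose carbon C10 bears chlorine and the carbonyl oxygen O4. In `C1C[C:1](=[O:9])C1`, which is cyclobutanone, the carbonyl carbon C1 carries O9 and two methylene groups of the four-membered ring. The product side is the single spiro compound `Cl[C:10]1=[CH:5][C:3](=[O:6])[O:9][C:1]2(CCC2)[O:4]1`. The step drawn here, read from left to right, is a [4+2] cycloaddition of an alpha-oxoketene with a carbonyl compound to a 1,3-dioxin-4-one. The ketone contributes its two carbonyl atoms, C1 and O9, and the ketene contributes the four-atom chain O4, C10, C5 and C3. Two bonds form: the new bond O4-C1 links the acid chloride oxygen to the ketone carbon, and the new bond C3-O9 links the ketene carbon to the ketone oxygen. The drawing shows no bond broken outright. C1-O9 drops to a single bond, as do O4-C10 and C5-C3, while C10-C5 rises to a double bond. The six atoms close a new ring, and C1, now bonded to two oxygens, belongs to both this ring and the four-membered one. C10 now has chlorine and a ring oxygen on a ring double bond, and C3 stands as a ring carbonyl carbon between C5 and O9. Both levels are run on one set of geometries, from B3LYP-D3(BJ)/def2-SVP; electronic energies in the gas phase are used throughout; reaction energies are differences between the separate, relaxed molecules of the two sides. The reaction energy of this step is -21.8 kcal/mol at M06-2X/def2-TZVP, -19.7 kcal/mol at ωB97M-V/def2-TZVP, a shift of +2.1 kcal/mol. Over 473 counted steps of this class, shifts run from +1.2 kcal/mol to +2.5 kcal/mol in eight cases of ten, with a median of +1.9 kcal/mol; this step is among those counted and lies inside that span. With a further step of this class in hand, its reaction energy at M06-2X/def2-TZVP plus 1.9 kcal/mol stands for the one at ωB97M-V/def2-TZVP; the margin is 0.7 kcal/mol, that span's farthest reach from its median; it is the shift's spread that the margin measures: how near either level comes to the true value is another matter. This step by the rule: -21.8 kcal/mol plus 1.9 kcal/mol comes to -19.9 kcal/mol, where ωB97M-V/def2-TZVP gives -19.7 kcal/mol, a gap of 0.2 kcal/mol, inside the margin.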